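`[c:4]1([F:5])[c:2]([cH:7]cc(F)c1)-[n:6]1[c:3](=[O:9])[nH]c2c(nc[n:1][c:8]12)-c1ccccc1C`

How high is the barrier that the difluorophenyl ring on N6 must cross as it turns against the fused bicycle? The structure is this: `[c:4]1([F:5])[c:2]([cH:7]cc(F)c1)-[n:6]1[c:3](=[O:9])[nH]c2c(nc[n:1][c:8]12)-c1ccccc1C`. The moving part is the N6-C2 bond, which joins N6 of the fused bicycle to C2 of the aryl ring. No bond forms or breaks: this is a rotation around the bond between two aromatic rings, through the flat form. A second fluorine sits para to C2, and N1 is bonded to C8 in the ring that also carries the methylphenyl group. Next to the axis, C8 belongs to a fused ring, C3 bears a carbonyl oxygen, C4 bears a fluorine and C7 bears a hydrogen. Those neighbours pair off as the aryl ring turns, and each pairing brings its own atoms together. The origin of both geometries and energies is OrbMol v2 (a neural network potential).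

The forecaster, working from the drawing alone, took the hydrogen side to be comfortable, even mildly attractive, reasoning that H7 could lean toward the lone pair of N1. The fluorine side looked like the problem, for F5 and O9 both carried negative partial charge and in the flat form would sit well inside their contact distance, adding steric and electrostatic repulsion. The forecaster allowed some relief, judging that the ring holding N6 splayed its substituents outward and could bend in plane at that nitrogen. Conjugation between N6 and the aryl ring was counted as only a weak return at flatness, on the reasoning that the nitrogen lone pair was already committed to the urea-like carbonyl and the heteroaromatic ring. The distant methylphenyl group was left out of the account. The forecaster therefore pictured a clearly twisted minimum that kept some residual conjugation while moving F5 away from O9, with a barrier of middling height set mainly by the contact of F5 with O9.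

The calculation answers the opening question in energy first and in geometry after. Values are gas-phase electronic energy, measured from the starting minimum. The aryl ring crosses a 12.9 kcal/mol barrier. A single starting conformer lies behind the barrier. The end lies at 0.0 kcal/mol against the start, which counts as level. Set beside the forecast, the barrier gives the first verdict. On the barrier the forecaster offered 8.0 kcal/mol, which is 4.9 kcal/mol too low. The second verdict concerns the shape at the start, read against the full course of the turn. The angle between the two ring planes is about 60° at the start, 1° in the transition state and about 60° at the end. The forecast of 62° for the twist at the start was about 2° too wide. The axis and the atoms around it complete the picture. At the transition state the torsion angle C8-N6-C2-C4 comes to 180°. At the transition state the angle C8-N6-C2 comes to 125°; it is 127° at the start and 127° at the end. N6-C2 goes from 1.42 Å through 1.45 Å in the transition state to 1.42 Å. Both edges of the aryl ring then come into view. At the saddle point C8 faces C7 and C3 faces C4. On the edge where C8 faces C7, the closest contact at the transition state is N1···H7 at 2.02 Å. Where C3 passes C4, the nearest approach is O9···F5 at 2.44 Å. The potential approximates ωB97M-V in def2-TZVPD. One limit remains on this reading. Only this passage was computed, not the one that brings C8 past C4.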